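`Clc1cccc([C@@:11]23[CH:7]=[CH:5][C@@H:6]([CH:2]=[CH:8]2)[CH2:1][CH2:4]3)c1`

Which bonds, with C11-C4 and C6-C1 among them, have to be made and broken in `Clc1cccc([C@@:11]23[CH:7]=[CH:5][C@@H:6]([CH:2]=[CH:8]2)[CH2:1][CH2:4]3)c1>>Clc1cccc(-[c:11]2[cH:7][cH:5][cH:6][cH:2][cH:8]2)c1.[CH2:1]=[CH2:4]`, and what does its barrier come to? As drawn, from left to right, this step is a retro-Diels-Alder loss of an alkene from a bicyclooctadiene to an arene.

The answer starts from the reactant. Two bridgehead carbons, C11 and C6, are joined by three two-carbon bridges. Two of these bridges, C7-C5 and C8-C2, are each drawn as a double bond, and the third, C4-C1, is drawn as two methylene groups joined by a single bond. Each pair of bridges closes a six-membered ring through the bridgeheads, so the skeleton holds three such rings. C11 bears no hydrogen: its fourth bond goes to a chlorophenyl group, whose chlorine stands meta to that bond. C6 bears one hydrogen, C7, C5, C2 and C8 one each, and C1 and C4 two each.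

Two bonds break, C11-C4 and C6-C1, and these are the bonds that tie the methylene bridge to the bridgeheads. As drawn, they end at different bridgeheads: C11-C4 at the aryl-bearing carbon, C6-C1 at the hydrogen-bearing carbon. Each remaining change falls on a pair of atoms already bonded in the reactant. C1-C4 rises to a double bond, and the two methylene carbons leave as ethene, each with its two hydrogens. In the ring of C11, C7, C5, C6, C2 and C8, the four bonds drawn single in the reactant, C11-C7, C11-C8, C5-C6 and C6-C2, gain double-bond character. The two drawn double, C7-C5 and C2-C8, drop in bond order.

What is new in the biaryl product is a benzene ring of six carbons: C11 bears the chlorophenyl group, C6 a hydrogen, and the four other ring carbons keep one hydrogen each.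

Both barriers count from the reactant at its lowest located minimum, at B3LYP-D3(BJ)/def2-SVP, with geometries and harmonic frequencies of that level, as an ideal gas at 298.15 K and 1 atm; in this class one molecule passes through the saddle point. A Gibbs free energy of activation adds to the electronic barrier the changes in zero-point energy, thermal enthalpy and, times minus the temperature, entropy. In electronic energy 26.5 kcal/mol, in free energy 23.6 kcal/mol: this reaction's correction comes to -2.9 kcal/mol. The entropy term alone comes to -0.8 kcal/mol: a single molecule keeps its translation and nearly all its rotation on the way to the saddle point. 113 reactions counted for the class: a median correction of -3.0 kcal/mol, four in five between -3.4 kcal/mol and -2.7 kcal/mol; here it lies inside that range. For a further reaction of the class: its electronic barrier less 3.0 kcal/mol, margin 0.4 kcal/mol: enough in at least four of five counted reactions. Here: 26.5 kcal/mol less 3.0 kcal/mol leaves 23.5 kcal/mol, against 23.6 kcal/mol computed: 0.1 kcal/mol apart, inside the margin. B3LYP-D3(BJ)/def2-SVP puts this step's electronic barrier too low: on the same geometries ωB97M-V/def2-TZVP gives 33.9 kcal/mol.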